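I take the step as drawn: `O=[C:4](/C=C/C1C(C)(CCCC=1C)C)/[CH:3]=[CH:7]/c1ccc(-n2ncnc2)cc1.C(OC)(C[S-:9])=O>>[CH:3](/[C@@H:7](c1ccc(cc1)-n1cncn1)[S:9]CC(OC)=O)=[C:4](/C=C/C1C(C)(CCCC=1C)C)[O-]`.

The forecaster thought of a sulfur anion attacking C7 and pushing charge through C3 onto the carbonyl oxygen. This is a conjugate addition of a thiolate to an unsaturated carbonyl compound. The forecaster was shown the structures, the changing bonds, the method and what was asked, and no number.

I read the drawing for myself. In the substrate the carbonyl carbon C4 is joined to C3. C3 is double-bonded to C7, and C7 bears the aryl ring with its triazolyl group. In the thiolate the negative charge sits on S9. Going to the product, C7-S9 forms, C3-C7 turns into a single bond, C4-C3 becomes double, and the double bond from C4 to oxygen becomes single. The oxygen on C4 carries the negative charge in the product.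

Now the forecaster's reasoning. The forecaster judged the thiolate soft and polarizable. It expected little distortion of the acceptor to be needed for overlap with the empty orbital. The forecaster assumed that charge-dipole attraction and contacts from sulfur to acidic carbon-hydrogen bonds would stabilize the partners in the gas phase. It reasoned that the attack geometry would sacrifice some of those contacts. A real barrier should appear for that reason. The forecaster expected a delocalized enolate product and an early transition state. It inferred that the forming bond would remain long. The large radius of sulfur should favour a long separation too.

I turn to the energy.

The structures and energies rest on the neural network potential OrbMol v2. The potential stands in for ωB97M-V with def2-TZVPD. Energies and geometries both carry a correction from a small network taught on similar steps at the potential's target DFT level.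

Energies are gas-phase electronic energy, measured from the complex of the two partners.

For the height of this step I write down a barrier of 6.9 kcal/mol. The blind guess of 7.0 kcal/mol for the barrier came out 0.1 kcal/mol too high. A single arrangement and conformer of the partners was followed, and a lower one is not ruled out.

Next comes a reaction energy of 2.9 kcal/mol, between the path's two minima.

Now the bonds. Bond orders (Wiberg) and charges were computed with GFN2-xTB. I read a C7-S9 bond order of 0.35 at the saddle, a C3-C7 bond order of 1.45 and a C4-C3 bond order of 1.24.

Charge is my next item. The thioglycolate thiolate has given up electron density at the saddle point, and the substrate has taken up electron density at the transition state.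

I finish on the new bond itself. I write down C7-S9 measuring 1.90 Å at the path's product end, then C7-S9 measuring 2.39 Å at the transition state. The forecast of 2.45 Å for C7-S9 turned out 0.06 Å too long. The saddle point lies below the separated partners.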